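I start with what sits on the reacting atoms. Here is the ring partner: `CS(=O)(=O)n1[cH:2][cH:9][cH:5][cH:7]1`. It is a five-membered ring with one nitrogen. That nitrogen carries the methanesulfonyl group. C2 and C7 are the two ring carbons bonded to the nitrogen. C9 and C5 complete the ring, with C9 bonded to C2 and C5 bonded to C7. Now the other partner: `c1coc([CH:8]=[O:4])n1`. C8 is the aldehyde carbon. It carries one hydrogen, the double-bonded O4 and the oxazole ring. The oxazole ring is joined to C8 through the ring carbon between its nitrogen and its oxygen. O4 carries nothing else.

I write the whole change down: `CS(=O)(=O)n1[cH:2][cH:9][cH:5][cH:7]1.c1coc([CH:8]=[O:4])n1>>CS(=O)(=O)N1[C@H:2]2[CH:9]=[CH:5][C@@H:7]1[O:4][C@@H:8]2c1ncco1`. Now I read off the bonds. C2-C8 forms. C7-O4 forms. C8-O4 drops to a single bond. C2-C9 and C5-C7 drop to single bonds. C9-C5 rises to a double bond. I count the ring of reacting atoms: C2, C9, C5, C7, O4 and C8, six atoms. The nitrogen stays bonded to C2 and C7 and becomes a one-atom bridge between them.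

So where is the fork? The same two bonds form on both paths. The fork lies in the name. One path is endo and ends at `CS(=O)(=O)N1[C@@H]2C=C[C@H]1[C@@H](c1ncco1)O2`. The other path is exo and ends at `CS(=O)(=O)N1[C@@H]2C=C[C@H]1O[C@@H]2c1ncco1`. I compare the two drawings. They have the same atoms and the same connections. Only the drawn stereochemistry separates them.

What would one expect from the structures alone? The forecaster reasoned that the exo path would put the flat oxazole ring under the methanesulfonyl group. It reasoned that this contact would already act at the transition state. The forecaster reasoned that the endo path would put the oxazole ring over the forming C9-C5 double bond. It thought that a small stabilising overlap could arise there. The forecaster expected that the endo path would have the lower barrier. It reasoned that a carbonyl partner with one substituent and a small oxygen would keep the gap clear yet limited.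

Energies are given in electronic energy at ωB97M-V/def2-TZVP//B3LYP-D3(BJ)/def2-SVP in the gas phase and a barrier is counted from the separated molecules, unless something else is named.

The blind forecast that the endo path would have the lower barrier holds: the barrier in electronic energy above the separated molecules at ωB97M-V/def2-TZVP//B3LYP-D3(BJ)/def2-SVP in the gas phase on the exo path, 26.2 kcal/mol, is higher than that on the endo path, 23.9 kcal/mol.

As for the size of the gap, the blind forecast of 1.5 kcal/mol for the gap by which the endo path would lie below the other, both barriers taken in electronic energy above the separated molecules at ωB97M-V/def2-TZVP//B3LYP-D3(BJ)/def2-SVP in the gas phase, came out 0.8 kcal/mol too small, which counts as a hit.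

I commit to the computed verdict now. The endo path is favoured over the exo path, of the paths computed. In the calculation, the barrier in electronic energy above the separated molecules at ωB97M-V/def2-TZVP//B3LYP-D3(BJ)/def2-SVP in the gas phase of the exo path lies 2.3 kcal/mol above that of the endo path.

Next I go to the saddle points themselves. What are the two new bonds doing on each path? By bond order is meant the Wiberg bond order in the IAO basis, by charge the IAO charge, at B3LYP-D3(BJ)/def2-SVP. C2-C8 is further along than C7-O4 at the endo transition state. I turn to the other path: at the exo transition state, C2-C8 is further along than C7-O4.

Where on the path do these saddle points stand? The transition state is late in both paths.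

I set the two saddle points side by side. The two paths are about the same in the share of its change in bond order that C2-C8 has made, the share of its change in bond order that C7-O4 has made, the charge on C2, the charge on C7, the charge on C8 and the charge on O4, all at the transition state.

Now the products. The reaction energy in electronic energy between the separate, relaxed molecules of the two sides at ωB97M-V/def2-TZVP//B3LYP-D3(BJ)/def2-SVP in the gas phase on the endo path, 6.6 kcal/mol, and that on the exo path, 7.0 kcal/mol, are about the same.

One comparison of the two barriers remains. The barrier in electronic energy above the separated molecules at B3LYP-D3(BJ)/def2-SVP in the gas phase on the endo path, 23.7 kcal/mol, and that on the exo path, 24.1 kcal/mol, are about the same.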